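Take the reaction as drawn, `O=[C:7]=[CH2:2].O=[CH:8][OH:6]>>O=[C:7]([OH:6])[CH2:2][CH:8]=O`, and ask what sits on the reacting atoms. On the left you have ketene: C2 is a methylene end with two hydrogens, double-bonded to C7, and C7 carries a doubly bonded oxygen and nothing else. Its partner is formic acid: C8 bears one hydrogen, a doubly bonded oxygen and the hydroxyl oxygen O6. This step is classed by the bonds that change in it: a carbon-carbon bond forms, a carbon-oxygen bond forms, a carbon-oxygen bond breaks and a carbon-carbon double bond becomes a single bond; the other members are steps that start from two molecules, taken from a public data set and computed anew, that share this pattern. Of a structure only the changing bonds, and which of them have an atom in common, decide on membership; 10 non-hydrogen atoms is the largest member's size. Which bonds change, and between which atoms? C2-C8 forms, joining the methylene end of ketene to the carbon of formic acid. The hydroxyl oxygen changes partners: C8-O6 breaks and C7-O6 forms. C2-C7 drops to a single bond. What do the reacting atoms look like at the saddle point? There C2, C7, O6 and C8 form a ring of four atoms. And what is new in the product? C7 now bears the hydroxyl group beside its doubly bonded oxygen, which makes a carboxylic acid group, and C8, an aldehyde carbon, now bears C2 in the place of the hydroxyl group. The geometries come from B3LYP-D3(BJ)/def2-SVP; the barriers, electronic energies in the gas phase, count from the separated molecules. The barrier of this step: 39.6 kcal/mol at B3LYP-D3(BJ)/def2-SVP; 43.5 kcal/mol at ωB97M-V/def2-TZVP; the move, +3.9 kcal/mol. In its class, 179 steps computed alike, the same change comes to +5.3 kcal/mol in the median and to between +2.7 kcal/mol and +9.2 kcal/mol in eight of ten: this step lies inside that span. The barrier at ωB97M-V/def2-TZVP of a next step computed alike is estimated by its barrier at B3LYP-D3(BJ)/def2-SVP with the class's median added, give or take 3.9 kcal/mol: in the class itself that held for eight of ten or more of the steps. Taken as it is, this step's barrier at B3LYP-D3(BJ)/def2-SVP misses the one at ωB97M-V/def2-TZVP by 3.9 kcal/mol; with the median added the sum reads 44.9 kcal/mol and misses by 1.4 kcal/mol: within the allowance. This step belongs to the 179 steps counted.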